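`FC(F)(F)c1cccc[n:7]1.FC(F)(F)[C:5](=[O:2])[O:1][OH:4]`

Bonds to keep track of in these notes: N7-O4, H4-O2, O4-H4 and O4-O1, all of them in this drawing: `FC(F)(F)c1cccc[n:7]1.FC(F)(F)[C:5](=[O:2])[O:1][OH:4]>>FC(F)(F)c1cccc[n+:7]1[O-:4].FC(F)(F)[C:5]([OH:2])=[O:1]`. The step drawn here, read from left to right, is an oxidation of a pyridine at nitrogen to its N-oxide by a peracid.

Left side, molecule by molecule. `FC(F)(F)c1cccc[n:7]1` is the pyridine: a six-membered ring with one nitrogen, N7, and a trifluoromethyl group on a ring carbon right next to that nitrogen. `[O:2]=[C:5]([O:1][OH:4])C(F)(F)F` is the peracid, trifluoroperacetic acid. Its carbonyl carbon C5 has a double bond to O2 and a single bond to O1; O1 is tied to the second peroxide oxygen, O4, and O4 holds the acidic hydrogen H4. A second trifluoromethyl group sits on C5.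

Right side: `[O-][n+]1ccccc1C(F)(F)F` is the N-oxide of that pyridine, and `O=C(O)C(F)(F)F` is trifluoroacetic acid.

Now the bond changes, as drawn. N7-O4 forms, and O4 is the oxygen handed over to the ring nitrogen. O4-O1 breaks, which cuts the peroxide link. O4-H4 breaks as well, and H4-O2 forms, with H4 now on the oxygen that was the carbonyl oxygen of the peracid. Inside the acid fragment, C5-O2 drops to a single bond and O1-C5 rises to a double bond. Both reactants are drawn neutral; on the product side N7 has a formal plus charge and O4 a formal minus charge.

The two reaction energies told here are taken between the separate, relaxed molecules of the two sides, as the product side's energy less the reactant side's; throughout this class two molecules become two others; energies, geometries and harmonic frequencies alike come from B3LYP-D3(BJ)/def2-SVP, gas phase. This step's reaction energy: -26.0 kcal/mol in electronic energy, -25.3 kcal/mol with zero-point energy; the correction is +0.7 kcal/mol. Zero-point energy is what vibrations hold even at absolute zero: the correction is the product side's zero-point energy less the reactant side's. Leaving the class aside and counting all 2,488 computed steps in which two molecules become two others, none larger than 24 non-hydrogen atoms, the median correction is +1.2 kcal/mol, four in five from -0.2 kcal/mol to +1.8 kcal/mol; for a similar step of a class not counted here the rule by the count of molecules lets the electronic reaction energy stand as the estimate; margin 1.8 kcal/mol. A step run backwards has the opposite correction, though, so that estimate holds only for steps like those counted. In this class by itself 58 steps are counted: a median correction of +0.6 kcal/mol, with four in five from +0.5 kcal/mol to +0.7 kcal/mol; the step told here stands at the upper end of that range. The class's rule gives a further step's reaction energy with zero-point energy as its electronic reaction energy plus 0.6 kcal/mol, and its margin is 0.1 kcal/mol, that range's farthest reach from its median, which covers at least four in five of the counted steps; the two margins come from how far the corrections scatter; the error of the level itself is in neither. Worked on this step, the rule by the count of molecules keeps -26.0 kcal/mol; the calculation has -25.3 kcal/mol; the two lie 0.7 kcal/mol apart, inside the count's margin of 1.8 kcal/mol. By the class's rule the estimate is -26.0 kcal/mol plus 0.6 kcal/mol, or -25.4 kcal/mol: a gap of 0.1 kcal/mol to the computed -25.3 kcal/mol, inside that rule's margin of 0.1 kcal/mol; here the class's rule comes nearer.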